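`COC(=O)[c:8]1[n:1][cH:9][cH:2][n:7][n:5]1.C[C:11](C(F)(F)F)=[CH2:10]`

Two new bonds, C8-C11 and C2-C10, have to be made in `COC(=O)[c:8]1[n:1][cH:9][cH:2][n:7][n:5]1.C[C:11](C(F)(F)F)=[CH2:10]>>COC(=O)[C@@:8]12[N:1]=[CH:9][C@@H:2]([N:7]=[N:5]1)[CH2:10][C@:11]2(C)C(F)(F)F`, and as drawn no bond has to be broken outright. One partner, `COC(=O)c1nccnn1`, is a six-membered ring of three nitrogen atoms and three carbon atoms that carries a methyl ester group. The other, `C=C(C)C(F)(F)F`, is an alkene with a methylene end and a second end that carries a methyl group and a trifluoromethyl group. The product is the bicyclic compound `COC(=O)[C@]12N=C[C@H](C[C@]1(C)C(F)(F)F)N=N2`. As drawn, from left to right, this step is a Diels-Alder reaction of an azine with an alkene.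

In the azine the ring runs C8, N1, C9, C2, N7, N5 and back to C8. C8 lies between N1 and N5 and bears the methyl ester group, whose carbonyl carbon is bonded directly to it. C2 lies between C9 and N7 and bears one hydrogen atom. C9 also bears one hydrogen atom and is bonded to N1. Two ring atoms separate C8 from C2 on either way round the ring: N1 and C9 on one way, N5 and N7 on the other. In the alkene, C10 is the methylene end, with two hydrogen atoms, and C11 is the other end, bonded to the methyl group and the trifluoromethyl group. C11 bears no hydrogen atom. The pairing as drawn joins C11 to C8 and C10 to C2, so the carbon bearing the ester group ends up bonded to the carbon bearing the trifluoromethyl group.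

In the alkene part, C11-C10 drops to a single bond. In the ring, C8-N5, N7-C2, C8-N1 and C9-C2 each drop to a single bond, while N5-N7 rises to a double bond and N1-C9 rises to a double bond. The product therefore has C8 and C2 as its two bridgeheads, linked by three two-atom bridges: N1 and C9 joined by a double bond, N5 and N7 joined by a double bond, and C11 and C10 joined by a single bond. C8 is then bonded to the ester carbon, N1, N5 and C11. C2 is bonded to its hydrogen atom, C9, N7 and C10. C11 is bonded to C8, C10, the methyl group and the trifluoromethyl group, and C10 stands in the bridge as a methylene group.

At B3LYP-D3(BJ)/def2-SVP in the gas phase: electronic energies, counted from the complex of the two partners; a bond's progress is the share made of its change in Wiberg bond order between the path's two ends. This step's barrier is 23.9 kcal/mol and its reaction energy -5.1 kcal/mol. The saddle point has C8-C11 at 2.35 Å (bond order 0.30) and C2-C10 at 2.00 Å (bond order 0.48). The 422 steps of its class, computed alike, have a median of 42% for how far the two forming bonds have come at the saddle point, and eight of ten lie between 39% and 45%; here it is 42% on the mean: this step lies inside that span. Of these steps the half with a reaction energy of -5.7 kcal/mol or under has its saddle points at a median of 41%, the other half at 44%: in this class the bonds have come less far at the saddle points of the more downhill steps; this step is of the less downhill half. Its class beside two others computed alike, in the order of their median reaction energies; each gives that median and the median of how far the bonds have come at the saddle points: a 1,3-dipolar cycloaddition of a nitrile ylide to an imine, 35 steps: -56.2 kcal/mol, 26%; a haloboration of an alkyne, boron and the halogen adding to one side over four centres, 35 steps: -12.2 kcal/mol, 41%; this step's class, 422 steps: -5.7 kcal/mol, 42%. On a next step of this step's class allow for 3 points to either side of the class's median: eight of ten or more of its steps lie within that; less far the more downhill that next step is. For steps of this kind the more reliable ωB97M-V/def2-TZVP puts the reaction energy about 6 kcal/mol lower than B3LYP-D3(BJ)/def2-SVP does, which would make it about -11 kcal/mol for this step. At ωB97M-V/def2-TZVP the median reaction energy for this step's class would be about -12 kcal/mol in place of -5.7 kcal/mol.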